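A: How high is the barrier in this amide, and what has to turn to cross it?

B: Start from the drawing. `c1c(c2[CH2:6][N:3]([C:5](=[O:1])[c:7]3c(cc(O)c([cH:2]3)C(C)C)O)[CH2:4]c2cc1)F`

A: I read a carbonyl carbon, C5, bonded to O1, to the ring carbon C7 and to N3. N3 sits in a five-membered ring, between the methylene carbons C4 and C6, and that ring is fused to a benzene ring.

B: The moving part is C5-N3. What happens here is a rotation about the carbon-nitrogen bond in a tertiary amide. The ring on C7 carries two hydroxyl groups, one beside C7 and one opposite it, along with an isopropyl group. The fluorine sits on the fused benzene ring, beside the carbon that bears C6.

A: What supplied the numbers?

B: Both geometries and energies were taken from the neural network potential OrbMol v2.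

A: Before those numbers, how did the blind forecast reason from the drawing?

B: The forecaster began at the axis: the lone pair on N3 fed into the carbonyl, the rotation had to break that overlap, and a nitrogen in a ring of this kind donated well and stayed nearly flat, which pointed to the upper end for aryl amides. The aryl group on C5 normally lowered such a barrier, the forecaster reasoned, by twisting out of plane at the start and conjugating with the freed carbonyl at the saddle. Here the hydroxyl beside C7 could donate a hydrogen bond to O1, strengthening the nitrogen donation at the start, and that bond weakened at the saddle, which offset the aryl effect. C4 and C6 were tied back by the ring, the forecaster judged, so little steric relief awaited at the saddle. The fluorine lay remote from the carbonyl, which left start and end about equal in energy. The gas phase, with nothing around the polar ground state to stabilise it, trimmed the estimate a little. At the saddle, the forecaster concluded, N3 was to pyramidalise and the axis to stretch toward a single bond.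

A: And the calculation?

B: Values are gas-phase electronic energy, measured from the first minimum. The path crosses an 11.6 kcal/mol barrier. The barrier belongs to a single starting conformer. The end minus the start comes to 0.2 kcal/mol, and the two count as level. The guess for the barrier, 15.5 kcal/mol, lay 3.9 kcal/mol too high.

A: What happens at the axis itself?

B: C5-N3 goes from 1.36 Å through 1.43 Å at the top to 1.36 Å. The guess for the axis at the saddle point, 1.44 Å, proved 0.01 Å too long. The angle sum at N3 goes from 356° at the outset to about 335° at the top and to 356° at the finish. C5-O1 goes from 1.24 Å at the outset to 1.23 Å at the top and to 1.24 Å at the finish.

A: Where do the methylene carbons go?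

B: C4 and C6 trade places: C4 is on the side of O1 at the outset, C6 at the finish. The torsion angle O1-C5-N3-C4 runs from about -5° through 62° at the top to about 160°. The torsion angle O1-C5-N3-C6 reads -62° at the top, against about -160° at the outset and about 5° at the finish. At the top C4 and C6 straddle the carbonyl plane and lean toward O1.

A: Does the aryl ring stay put?

B: C7-C5 turns as well on the way. At the outset the tilt about C7-C5, counted from flat, is about 30°, at the top about 0°, at the finish about 30°. C5-C7 goes from 1.48 Å through 1.45 Å at the top to 1.48 Å.

A: What stands behind those energies?

B: The potential aims to copy ωB97M-V with def2-TZVPD.

A: Is this the one route for the turn?

B: Only one of the two ways over the top was calculated.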